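`FC(F)(F)[C:3]#[N+:7][O-:9].C[C:6]#[C:2]C>>C[c:6]1[c:3](C(F)(F)F)[n:7][o:9][c:2]1C`

`Fc1ccc([C:3]#[N+:7][O-:9])cc1.C[C:6]#[C:2]C>>C[c:6]1[c:3](-c2ccc(F)cc2)[n:7][o:9][c:2]1C`

Read from left to right, both reactions drawn here are of one class: each is a 1,3-dipolar cycloaddition of a nitrile oxide to an alkyne.

The alkyne is common to the trifluoromethyl member and the 4-fluorophenyl member: `C[C:6]#[C:2]C`, a chain of four carbons whose triple bond C6-C2 joins two carbons that each carry a methyl group. The reacting atoms of the other partner are common to them as well: each nitrile oxide holds the chain C3, N7, O9, with a triple bond C3-N7, a formal positive charge on N7 and a formal negative charge on O9. In the same step, two bonds form, C3-C6 and O9-C2, and no bond is drawn as breaking. The triple bonds C3-N7 and C6-C2 become bonds of the new ring. The members differ in one group, and it stands directly on C3, an atom that gains a bond. In the trifluoromethyl member, that group is a carbon carrying three fluorine atoms. In the 4-fluorophenyl member, it is a benzene ring joined to C3 through one ring carbon, with fluorine on the ring carbon opposite. Each product is an isoxazole, a five-membered ring of C3, N7, O9, C2 and C6, with methyl groups on C2 and C6 and the varied group on C3.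

Electronic energy and the level B3LYP-D3(BJ)/def2-SVP apply to every barrier here; gaps of 1.0 kcal/mol or less are left uncalled; the zero of both barriers is the separated molecules; no structure is optimised anew in the solvent model: the geometries are the gas-phase ones. The trifluoromethyl member's barrier stands at 9.6 kcal/mol and the 4-fluorophenyl member's at 13.2 kcal/mol in the gas phase: the two lie 3.6 kcal/mol apart, and the trifluoromethyl member has the lower barrier. In a conductor-like polarizable continuum model of toluene the barrier is 10.8 kcal/mol for the trifluoromethyl member and 14.2 kcal/mol for the 4-fluorophenyl member, a gap of 3.4 kcal/mol with the trifluoromethyl member as the lower. The barriers move by +1.2 kcal/mol for the trifluoromethyl member and by +1.0 kcal/mol for the 4-fluorophenyl member between the gas phase and the conductor-like model of toluene; the gap between the two, counted as the 4-fluorophenyl member's barrier less the trifluoromethyl member's, changes from +3.6 kcal/mol to +3.4 kcal/mol, by 0.2 kcal/mol. Among 342 counted pairs that 234 reactions of the class form, the sizes of the moves have these medians: 1.1 kcal/mol for a barrier, 0.2 kcal/mol for a gap; for eight of ten gaps the move is 0.5 kcal/mol or less; of the 180 pairs whose gap is called in the gas phase, the order in the conductor-like model of toluene is the same in 162, the reverse in none and too close to call in 18; this pair is one of those counted. For a further pair of this class, the gap in the conductor-like model of toluene is estimated as the gap in the gas phase, plus or minus 0.5 kcal/mol in eight cases of ten; a barrier by itself moves by 1.1 kcal/mol in the median, at least twice as far as a gap (0.2 kcal/mol); how true the continuum model is lies outside these numbers. For this pair the gap's move is 0.2 kcal/mol: within the 0.5 kcal/mol that covers eight cases of ten; the trifluoromethyl member has the lower barrier in the gas phase and in the conductor-like model of toluene alike: the order holds.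

How often such an estimate holds was counted on some computed cases of the class; for further cases it may hold less often.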